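Which bonds have to be made and broken between the labelled atoms in the step `COC(=O)[C@@:6]12[C@H](C)[C@@H]([N+](=O)[O-])[C@@H:3]([CH:4]=[CH:8]1)[O:1][C:2]2=O>>COC(=O)[C:6]1=[CH:8][CH:4]=[CH:3][C@H]([N+](=O)[O-])[C@H]1C.O=[C:2]=[O:1]`, and what does the reactant carry at those atoms?

The step drawn here, read from left to right, is a retro-Diels-Alder loss of carbon dioxide from the bicyclic adduct of a 2-pyrone and an alkene.

Two bonds have to be broken, C6-C2 and C3-O1. No pair of atoms that stands apart in the reactant ends up bonded; every other change is one of bond order between atoms that remain joined.

The reactant `COC(=O)[C@@:6]12[CH:8]=[CH:4][C@@H:3]([O:1][C:2]1=O)[C@H]([N+](=O)[O-])[C@H]2C` is a bicyclic lactone with C6 and C3 as its bridgeheads, and three bridges of two atoms each run between them. The first bridge is C8 and C4, joined by a double bond, each with one hydrogen. The second is the lactone unit, C2 and O1: C2 is the carbonyl carbon and is bonded to C6, while O1 is bonded to C3. The third is a pair of saturated carbons, one bearing a methyl group and bonded to C6, the other bearing a nitro group and bonded to C3.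

C6 holds no hydrogen: its four bonds go to the carbon of the methyl ester group, to C8, to C2 and to the methyl-bearing carbon. C3 holds one hydrogen beside its bonds to C4, O1 and the nitro-bearing carbon.

C6-C2 breaks and C3-O1 breaks. O1-C2 rises to a double bond. C6-C8 rises to a double bond, C4-C3 rises to a double bond, and C8-C4 drops to a single bond.

Two molecules result: carbon dioxide `O=[C:2]=[O:1]`, built from C2, O1 and the carbonyl oxygen, and the monocyclic `COC(=O)[C:6]1=[CH:8][CH:4]=[CH:3][C@H]([N+](=O)[O-])[C@H]1C`, a six-membered carbon ring with two double bonds joined by one single bond, in which C6 now bears the ester group on a double bond.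

Counted from the reactant at its lowest located minimum; in this class one molecule passes through the saddle point; all at B3LYP-D3(BJ)/def2-SVP, geometries and harmonic frequencies too, as an ideal gas at 298.15 K and 1 atm.

The Gibbs free energy of activation is the electronic barrier plus the changes in zero-point energy and thermal enthalpy, plus the entropy term, which is minus the temperature times the change in entropy.

A correction of -2.7 kcal/mol leads from 29.6 kcal/mol in electronic energy to 26.9 kcal/mol in free energy.

The entropy term alone comes to -0.7 kcal/mol: a single molecule keeps its translation and nearly all its rotation on the way to the saddle point.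

In the 59 reactions counted for this class the median correction is -3.1 kcal/mol, four in five from -3.6 kcal/mol to -2.7 kcal/mol; here it lies at the upper end of that range.

What to try on a further reaction of the class: take off 3.1 kcal/mol, allow a margin of 0.5 kcal/mol; at least four cases in five stayed inside that.

29.6 kcal/mol less 3.1 kcal/mol leaves 26.5 kcal/mol; computed: 26.9 kcal/mol; the gap, 0.4 kcal/mol, lies inside the margin.

How often such an estimate holds was counted on some computed cases of the class; for further cases it may hold less often.

B3LYP-D3(BJ)/def2-SVP puts this step's electronic barrier too low: on the same geometries ωB97M-V/def2-TZVP gives 37.2 kcal/mol.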